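`CC(=O)c1ccc([C:6]2=[C:3](Cl)[C:2](=[O:7])[C:8](=[O:10])[O:9]2)cc1>>CC(=O)c1ccc([C:6]([C:3](Cl)=[C:2]=[O:7])=[O:9])cc1.[C-:8]#[O+:10]`

`CC(C)[C:6]1=[C:3](Cl)[C:2](=[O:7])[C:8](=[O:10])[O:9]1>>CC(C)[C:6]([C:3](Cl)=[C:2]=[O:7])=[O:9].[C-:8]#[O+:10]`

Read from left to right, both reactions drawn here are of one class: each is a loss of carbon monoxide from a furan-2,3-dione to an alpha-oxoketene.

What stays the same in both reactions is the core: a five-membered ring of four carbons and one oxygen, with one chlorine on it. Going round the ring, O9 is bonded to C6, C6 is double-bonded to C3, and C3 carries the chlorine. C3 is bonded to C2, a ketone carbon bearing O7. C2 is bonded to C8, a carbonyl carbon bearing O10, and C8 closes the ring back onto O9.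

In the 4-acetylphenyl member and the isopropyl member alike, two bonds break, O9-C8 and C8-C2, and none forms as drawn. The ring opens, and C8 departs with O10 as carbon monoxide, with C8-O10 rising to a triple bond. O9-C6 rises to a double bond, which makes C6 a ketone carbon. C2-C3 rises to a double bond, which gives a ketene unit running from C3 through C2 to O7. C3-C6 drops to a single bond.

The one thing changed is the group on C6. The 4-acetylphenyl member has a benzene ring there, with an acetyl group para to the attachment point. The isopropyl member has a three-carbon group joined through its central carbon. Each group is bonded directly to C6, a reacting atom, and C6 is next to O9, an end of one breaking bond. The products of each member are carbon monoxide and an alpha-oxoketene that has the group on its ketone carbon and the chlorine on C3.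

The level B3LYP-D3(BJ)/def2-SVP and the gas phase hold for every barrier here; the zero of both barriers is the reactant at its lowest located minimum; which barrier is the lower is said only for gaps over 1.0 kcal/mol; both kinds of energy are asked on one set of geometries, optimised at B3LYP-D3(BJ)/def2-SVP, with the harmonic frequencies from there; a zero-point-corrected energy holds the electronic energy and the zero-point energy of the harmonic vibrations.

In electronic energy the barrier is 35.0 kcal/mol for the 4-acetylphenyl member and 30.7 kcal/mol for the isopropyl member, a gap of 4.3 kcal/mol with the isopropyl member as the lower.

In the zero-point-corrected energy the calculation gives 32.0 kcal/mol for the 4-acetylphenyl member and 27.9 kcal/mol for the isopropyl member; between the two lies a gap of 4.1 kcal/mol, the isopropyl member being the lower.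

The change from electronic energy to the zero-point-corrected energy moves the 4-acetylphenyl member's barrier by -3.0 kcal/mol and the isopropyl member's by -2.8 kcal/mol; taken as the isopropyl member's barrier less the 4-acetylphenyl member's, the gap is -4.3 kcal/mol in electronic energy and -4.1 kcal/mol in the zero-point-corrected energy, a move of 0.2 kcal/mol.

For the 345 pairs counted in this class, which 238 reactions make up, barriers move by 2.8 kcal/mol in the median, gaps by 0.1 kcal/mol, each taken without its sign; in eight of ten pairs the gap moves by 0.2 kcal/mol at most; among the 196 pairs with a called gap in electronic energy the order is the same in the zero-point-corrected energy for 191, the other way round for none and too close to call for 5; this pair is one of those counted.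

For a further pair of this class, the gap in electronic energy carries over to the zero-point-corrected energy as it is, within 0.2 kcal/mol in eight cases of ten; a barrier by itself moves by 2.8 kcal/mol in the median, at least twice as far as a gap (0.1 kcal/mol); none of these numbers says how accurate the harmonic treatment is.

This pair's gap moves by 0.2 kcal/mol, within the 0.2 kcal/mol that eight of ten keep; and the order stands: the lower barrier is the isopropyl member's in electronic energy and in the zero-point-corrected energy.

How often such an estimate holds was counted on some computed cases of the class; for further cases it may hold less often.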